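Which bonds are made and broken in `N[CH:2]1[CH2:8][NH:1][CH:6]1O>>N/[CH:2]=[CH:6]\O.[NH:1]=[CH2:8]`, and how high is the barrier of this step?

The bonds that change in this step: a carbon-carbon bond breaks, a carbon-nitrogen bond breaks, a carbon-carbon single bond becomes a double bond and a carbon-nitrogen single bond becomes a double bond; the members of its class, steps that start from one molecule, drawn from two public data sets and recomputed here, share this pattern. Membership goes by the changing bonds and by which of them share an atom, not by what else the molecule bears; the largest member has 9 non-hydrogen atoms.

C2-C8 breaks and C6-N1 breaks, C6-C2 rises to a double bond, and C8-N1 rises to a double bond. All four are bonds of the reactant `N[CH:2]1[CH2:8][NH:1][CH:6]1O`, a saturated ring of four atoms: three carbons and one nitrogen, joined in the sequence C2, C8, N1, C6 and back to C2. The two bonds that break lie opposite each other in this ring and share no atom, and the same is true of the other two. C2 bears an amino group and one hydrogen, C6 bears a hydroxyl group and one hydrogen, C8 is a methylene carbon, and N1 carries one hydrogen. No bond forms between atoms that were apart in the reactant. The products are two molecules: `N/[CH:2]=[CH:6]\O`, whose new double bond has the amino group at C2 and the hydroxyl group at C6, each of these carbons bearing one hydrogen, and `[CH2:8]=[NH:1]`, whose new double bond joins a methylene end at C8 to N1 with its one hydrogen. At the transition state the reacting atoms C2, C8, N1 and C6 form a ring of four atoms.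

Both barriers count from the minimum at the reactant end of the path, at B3LYP-D3(BJ)/def2-SVP in the gas phase, with geometries and harmonic frequencies of that level; in this class one molecule passes through the saddle point. Vibrations keep half a quantum each even at absolute zero: the zero-point energy; its change on the way to the saddle point goes into the barrier. The electronic barrier of this step, 75.5 kcal/mol, becomes 71.9 kcal/mol with zero-point energy: the correction amounts to -3.6 kcal/mol. Among 77 steps of this class the correction runs from -3.9 kcal/mol to -1.9 kcal/mol in four cases of five, with -3.1 kcal/mol as its median; the step told here lies inside that range. A margin of 1.2 kcal/mol around the electronic barrier less 3.1 kcal/mol took in at least four in five of these steps: keep it for a further step. Checked on this step itself: 72.4 kcal/mol from the rule, 71.9 kcal/mol from the calculation, a distance of 0.5 kcal/mol, inside the margin.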